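Groups at the reacting atoms first, read off the drawing: `C[C:6](=O)[N:8](C)/[C:5](C)=[N:7]/c1cccc(Cl)c1>>C[C:6](=O)[N:7](c1cccc(Cl)c1)/[C:5](C)=[N:8]/C`. As drawn, from left to right, this step is a 1,3-shift of an acyl group between the two nitrogens of an amidine.

The acyl group here is an acetyl group. C6 is its carbonyl carbon, with a methyl group and the doubly bonded oxygen on it, and its remaining bond goes to N8. In the reactant N8 has three neighbours, all by single bonds: C6, a methyl group and C5. C5 is the amidine carbon. It carries a methyl group of its own, the single bond to N8 and the double bond to N7. N7 has two neighbours: C5 and a phenyl ring with a chlorine meta to the point of attachment. The two nitrogens of the amidine are therefore different as drawn, one with a methyl group, the other with the chlorophenyl group, and the acetyl group starts on the methyl-bearing one. There is one neutral molecule on each side of the arrow, and neither side has a formal charge.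

Now the changes between the labelled atoms. C6-N7 forms. C6-N8 breaks. N8-C5 rises to a double bond. C5-N7 drops to a single bond. The methyl group and the oxygen on C6 stay on C6, and the methyl group on C5 stays there as well. The methyl group on N8 and the chlorophenyl group on N7 also keep their places.

What is new in the product is the acetyl group on the aryl-bearing nitrogen: N7 now bears C6, C5 and the chlorophenyl group, all by single bonds, while N8 bears its methyl group and a double bond to C5.

Both barriers count from the reactant at its lowest located minimum, at B3LYP-D3(BJ)/def2-SVP, with geometries and harmonic frequencies of that level, as an ideal gas at 298.15 K and 1 atm; in this class one molecule passes through the saddle point. Added here are the changes in zero-point energy and thermal enthalpy and the entropy term, which is minus the temperature times the change in entropy. The barrier goes from 30.1 kcal/mol in electronic energy to 29.6 kcal/mol in free energy: by -0.5 kcal/mol. Over 59 counted reactions of the class: a median of -1.3 kcal/mol, -2.1 kcal/mol to -0.5 kcal/mol for four in five; here it lies at the upper end of that range. Among these reactions a correction of -1.3 kcal/mol brought the electronic barrier to the one in free energy, within a margin of 0.8 kcal/mol, in at least four cases in five. Here: 30.1 kcal/mol less 1.3 kcal/mol leaves 28.8 kcal/mol, against 29.6 kcal/mol computed: 0.8 kcal/mol apart, inside the margin.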